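`c1ccc([N-:4][N+:5]#[CH:6])cc1.C[C:8]#[C:3]Br`

Two bonds have to be made in this step, C6-C8 and N4-C3, and you can read both off the reaction as drawn: `c1ccc([N-:4][N+:5]#[CH:6])cc1.C[C:8]#[C:3]Br>>C[c:8]1[cH:6][n:5][n:4](-c2ccccc2)[c:3]1Br`. The step drawn here, read from left to right, is a 1,3-dipolar cycloaddition of a nitrile imine to an alkyne. Nothing has to be broken outright: no atom leaves, and every atom of both partners reappears in the product.

Start with the left-hand molecule. It holds a chain of three atoms, C6, N5 and N4. C6 carries one hydrogen and is joined to N5 by a triple bond. N5 carries the positive charge. N4 carries the negative charge and the phenyl ring. Now the right-hand partner. It has a methyl group on C8, a triple bond from C8 to C3, and a bromine on C3. So you have two ends on each molecule: C6 and N4 on the one, C8 and C3 on the other. Pair them as the drawing does: C6 goes to C8, N4 goes to C3. The methyl group therefore ends up on the ring carbon bonded to C6, and the bromine on the ring carbon bonded to N4. Count the ring of the product: C8, C6, N5, N4 and C3, five atoms, with the phenyl ring on N4. C6-N5 and C8-C3, triple on the left, are ring bonds on the right.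

Two conventions come in now. The charges are IAO charges and the bond orders are of Wiberg's kind, in the IAO basis. Unless the sentence names something else, read every energy as electronic energy at B3LYP-D3(BJ)/def2-SVP in the gas phase and every barrier as measured from the complex of the two partners.

The atoms to watch from here on are C6, C8, N4 and C3. Where does the transition state lie? 17% of the stretch of the path in which the bonds change lies before the transition state. How high does it stand? The calculation gives a 13.4 kcal/mol barrier above the complex of the two partners, in electronic energy at B3LYP-D3(BJ)/def2-SVP in the gas phase. Beside it comes a 15.6 kcal/mol barrier above the complex of the two partners, in electronic energy at ωB97M-V/def2-TZVP//B3LYP-D3(BJ)/def2-SVP in the gas phase. How far have the forming bonds come at that saddle point? At the transition state the two forming bonds stand, on average, at 15% of their change in bond order; under 40% counts as early and over 60% as late, so it is early; the per cent of the stretch measures something else, the place on the way. Along the path the bonds change in one stage.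

Now look at the distance between C6 and C8 and the distance between N4 and C3. 25% into the stretch of the path in which the bonds change, the electronic energy at B3LYP-D3(BJ)/def2-SVP in the gas phase stands at 12.2 kcal/mol above the complex of the two partners; C6-C8 is 2.19 Å long (bond order 0.34), N4-C3 is 2.46 Å long (0.22). Stay with C6 and C8, and with N4 and C3. 98% into that stretch the energy stands at -80.1 kcal/mol; C6-C8 is 1.43 Å long (bond order 1.24), N4-C3 is 1.46 Å long (1.13).

From the point at 98% of that stretch the energy has 20.8 kcal/mol yet to fall to the minimum at the product end of the path. The path as a whole has a -100.9 kcal/mol reaction energy between the minima at the two ends of the path, in electronic energy at B3LYP-D3(BJ)/def2-SVP in the gas phase.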